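At the reactant end of the path stand two partners. One is the carbene `C[O:9][C:1]Cl`: its carbon C1 has two neighbours, a chlorine atom and the oxygen O9, and O9 carries a methyl group. The other is the silane `COC[SiH3:2]`: its silicon Si2 bears three hydrogens and a methylene carbon, and that methylene carbon is joined to a methoxy oxygen. One of the three hydrogens is named H2, and the other two stay on silicon in the drawing. With labels on the reacting atoms, the whole change is drawn as `C[O:9][C:1]Cl.COC[SiH3:2]>>COC[SiH2:2][C@@H:1](Cl)[O:9]C`.

As drawn, from left to right, this step is an insertion of a singlet carbene into the Si-H bond of a hydrosilane.

Comparing the two sides of the drawing gives the list of changes. C1 gains Si2 as a neighbour, so C1-Si2 is a new bond. C1 also gains H2, so C1-H2 is a new bond too. Si2 gives up H2, so Si2-H2 breaks. The chlorine atom and O9 stay on C1, and the carbon that began with two neighbours carries four on the right-hand side. The methyl group on O9 and the methoxymethyl group on Si2 take no part in the drawn changes.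

The path can now be followed. Unless the sentence names something else, read every energy as electronic energy at B3LYP-D3(BJ)/def2-SVP in the gas phase and every barrier as measured from the complex of the two partners. Bond orders are Wiberg bond orders in the IAO basis. Look at C1 and its distances to Si2 and H2, and at Si2-H2 itself. 27% of the way along the stretch of the path in which the bonds change, the electronic energy at B3LYP-D3(BJ)/def2-SVP in the gas phase lies 9.6 kcal/mol above the complex of the two partners; C1-Si2 measures 2.54 Å (bond order 0.17), C1-H2 measures 2.30 Å (0.05), Si2-H2 measures 1.49 Å (0.89).

The energy profile has a top somewhere along this stretch. Where does the transition state lie? The transition state lies at 71% of the stretch of the path in which the bonds change.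

How far have the three bonds come there, in bond order? The three forming and breaking bonds have made 46% of their change in bond order at the transition state, on average: by that measure (under 40% early, over 60% late) it is central; where it lies on the way, in per cent of the stretch, is another measure. Along the path the bonds change in one stage.

At the top, the atom to look at is H2, with its bonds to Si2 and to C1, and C1-Si2 beside them. 71% of the way along the stretch of the path in which the bonds change, the electronic energy at B3LYP-D3(BJ)/def2-SVP in the gas phase lies 15.8 kcal/mol above the complex of the two partners; C1-Si2 measures 2.06 Å (bond order 0.52), C1-H2 measures 1.75 Å (0.34), Si2-H2 measures 1.59 Å (0.56).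

The path goes on beyond the point at 71% of that stretch: the energy there is still 69.7 kcal/mol above the minimum at the product end of the path. The step as a whole comes with a reaction energy of -53.9 kcal/mol at B3LYP-D3(BJ)/def2-SVP in the gas phase, in electronic energy, between the minima at the two ends of the path.

How high is the barrier that the two partners have to pass on this path? The calculation finds a 15.8 kcal/mol barrier at B3LYP-D3(BJ)/def2-SVP in the gas phase, in electronic energy, above the complex of the two partners. Beside it stands a 14.7 kcal/mol barrier at ωB97M-V/def2-TZVP//B3LYP-D3(BJ)/def2-SVP in the gas phase, in electronic energy, above the complex of the two partners.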